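`C[C:2](C)=[N+:3]=[N-:9].C[C:8]#[C:4]C1CCC1`

Ring to keep in view: C2, N3, N9, C8 and C4, the atoms where the bonds change in `C[C:2](C)=[N+:3]=[N-:9].C[C:8]#[C:4]C1CCC1>>C[C:2]1(C)[N:3]=[N:9][C:8](C)=[C:4]1C1CCC1`. At the saddle point these reacting atoms form a ring of five atoms. As drawn, from left to right, this step is a 1,3-dipolar cycloaddition of a diazo compound to an alkyne.

Reading the drawing from the left: in `C[C:2](C)=[N+:3]=[N-:9]`, C2 carries two methyl groups and a double bond to N3. N3 has the formal plus charge, and N9, at the end of the chain, has the formal minus charge. In `C[C:8]#[C:4]C1CCC1`, the triple bond C4-C8 has a methyl group on C8 and a four-membered carbon ring on C4. Two bonds form, C2-C4 and N9-C8. C2-N3 drops to a single bond. C4-C8 is drawn double on the right. The product `C[C:8]1=[C:4](C2CCC2)[C:2](C)(C)[N:3]=[N:9]1` has a five-membered ring, and both methyl groups of C2 stay on that atom.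

The saddle point and the minima on both sides were optimised at B3LYP-D3(BJ)/def2-SVP. Every other level here is a single point on those structures. Open points for me: how far does the barrier shift on going to each of the other levels, how high is it at each one, and what does the reaction energy come to?

One line for later use: the setting, unless another is named: electronic energy, B3LYP-D3(BJ)/def2-SVP, the gas phase, with a barrier measured from the separated molecules.

Shifts come first. I take the two levels sharing one basis set, then the two sharing the other. To start, set against B3LYP-D3(BJ)/def2-SVP, B3LYP/6-31G(d)//B3LYP-D3(BJ)/def2-SVP raises the barrier, counted from the separated molecules, by 7.8 kcal/mol; both barriers are in electronic energy in the gas phase. With that basis set kept, set against B3LYP-D3(BJ)/def2-SVP, M06-2X/6-31G(d)//B3LYP-D3(BJ)/def2-SVP raises the barrier, counted from the separated molecules, by 2.0 kcal/mol; both barriers are in electronic energy in the gas phase. Now the other basis set: set against B3LYP-D3(BJ)/def2-SVP, ωB97M-V/def2-TZVP//B3LYP-D3(BJ)/def2-SVP raises the barrier, counted from the separated molecules, by 2.8 kcal/mol; both barriers are in electronic energy in the gas phase. To finish the round, set against B3LYP-D3(BJ)/def2-SVP, ωB97X-D/def2-TZVP//B3LYP-D3(BJ)/def2-SVP raises the barrier, counted from the separated molecules, by 5.1 kcal/mol; both barriers are in electronic energy in the gas phase.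

Now the barriers themselves, in the same order of levels, with the geometry's own level in front. One set of structures, the saddle point and the minima on both sides as optimised at B3LYP-D3(BJ)/def2-SVP, gives a barrier in electronic energy above the separated molecules in the gas phase of 12.4 kcal/mol at B3LYP-D3(BJ)/def2-SVP, 20.2 kcal/mol at B3LYP/6-31G(d), 14.4 kcal/mol at M06-2X/6-31G(d), 15.2 kcal/mol at ωB97M-V/def2-TZVP and 17.5 kcal/mol at ωB97X-D/def2-TZVP.

Then the whole step, from the separate molecules on one side to those on the other, in that same order. The optimised minima yield a reaction energy that comes to -53.9 kcal/mol in electronic energy between the separate, relaxed molecules of the two sides at B3LYP-D3(BJ)/def2-SVP in the gas phase. Next stands a reaction energy that comes to -46.9 kcal/mol in electronic energy between the separate, relaxed molecules of the two sides at B3LYP/6-31G(d)//B3LYP-D3(BJ)/def2-SVP in the gas phase. After it comes a reaction energy that comes to -60.3 kcal/mol in electronic energy between the separate, relaxed molecules of the two sides at M06-2X/6-31G(d)//B3LYP-D3(BJ)/def2-SVP in the gas phase. Then there is a reaction energy that comes to -58.7 kcal/mol in electronic energy between the separate, relaxed molecules of the two sides at ωB97M-V/def2-TZVP//B3LYP-D3(BJ)/def2-SVP in the gas phase. Closing the round, the calculation has a reaction energy that comes to -56.7 kcal/mol in electronic energy between the separate, relaxed molecules of the two sides at ωB97X-D/def2-TZVP//B3LYP-D3(BJ)/def2-SVP in the gas phase.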